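`O=c1o[c:2](C(F)(F)F)[cH:9][cH:7][cH:6]1.OC[C:5]#[CH:1]>>O=C1O[C@:2]2(C(F)(F)F)[CH:9]=[CH:7][C@H:6]1[C:5](CO)=[CH:1]2`

`O=c1o[c:2](C(F)(F)F)[cH:9][cH:7][cH:6]1.FC(F)(F)[C:5]#[CH:1]>>O=C1O[C@:2]2(C(F)(F)F)[CH:9]=[CH:7][C@H:6]1[C:5](C(F)(F)F)=[CH:1]2`

One class holds both reactions shown: taken from left to right as drawn, either one is a Diels-Alder reaction of a 2-pyrone with an alkyne.

Same in both: the left-hand side starts from the pyrone `O=c1[cH:6][cH:7][cH:9][c:2](C(F)(F)F)o1`, a six-membered ring containing one oxygen and a carbonyl carbon. Its trifluoromethyl group stands on C2, and C9, C7 and C6 each carry a hydrogen. The partner on the left is a terminal alkyne, with hydrogen on C1 and the varied group on C5: `C#CCO` in the hydroxymethyl member, `C#CC(F)(F)F` in the trifluoromethyl member.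

The right-hand side is a single bridged bicycle: `O=C1O[C@:2]2(C(F)(F)F)[CH:9]=[CH:7][C@H:6]1[C:5](CO)=[CH:1]2` in the hydroxymethyl member, `O=C1O[C@:2]2(C(F)(F)F)[CH:9]=[CH:7][C@H:6]1[C:5](C(F)(F)F)=[CH:1]2` in the trifluoromethyl member. C2 and C6 are its bridgeheads, spanned by three two-atom bridges: the ring oxygen with the carbonyl carbon, C9 with C7, and C1 with C5.

Bond changes, identical in both members: C6-C5 forms and C2-C1 forms. No bond breaks outright as drawn. C5-C1 drops from a triple to a double bond, C7-C9 rises to a double bond, and C6-C7 and C9-C2 each drop to a single bond.

The one changed group is the substituent on C5: hydroxymethyl in one member, trifluoromethyl in the other. It stands directly on an atom whose bonds change, on both sides. On the left, C5 is an alkyne carbon; on the right, it is an alkene carbon bonded to the bridgehead C6. The trifluoromethyl member's right-hand side therefore carries two trifluoromethyl groups, one on C2 and one on C5.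

The four numbers rest on the structures optimised in the gas phase; two reaction energies within 1.0 kcal/mol of each other are too close to call; otherwise the more negative one is named as the lower; the reaction energies compared are electronic ones, from the single level B3LYP-D3(BJ)/def2-SVP; right-hand side less left-hand side, taken between the separate, relaxed molecules of the two sides: that is either member's reaction energy.

The hydroxymethyl member's reaction energy in the gas phase amounts to -41.9 kcal/mol, the trifluoromethyl member's to -45.1 kcal/mol: a difference of 3.2 kcal/mol, and the trifluoromethyl member lies lower.

Taken in a conductor-like polarizable continuum model of toluene, the reaction energy is -41.0 kcal/mol in the hydroxymethyl member's case and -44.3 kcal/mol in the trifluoromethyl member's: the trifluoromethyl member is lower in reaction energy by 3.3 kcal/mol.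

On paper, the trifluoromethyl member's reaction forwards and the hydroxymethyl member's backwards add up to an exchange, whose energy is the trifluoromethyl member's reaction energy less the hydroxymethyl member's.

From the gas phase to the conductor-like model of toluene, +0.9 kcal/mol is the shift of the hydroxymethyl member's reaction energy and +0.8 kcal/mol that of the trifluoromethyl member's; the difference was -3.2 kcal/mol and becomes -3.3 kcal/mol: a change of 0.1 kcal/mol.

Within the class (533 counted pairs from 315 reactions), one reaction energy shifts by 1.1 kcal/mol and a pair's difference by 0.3 kcal/mol (median sizes); in eight pairs out of ten the difference changes by 0.5 kcal/mol at most; of 414 pairs with a lower member in the gas phase, that member is still the lower in the conductor-like model of toluene in 395, the other one in none, and the call is too close in 19; this pair is part of that count.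

Looking ahead to the next pair of this class, the difference in the gas phase is kept as the estimate in the conductor-like model of toluene, with 0.5 kcal/mol either way covering eight cases out of ten; of the 414 ranked pairs the ranking survives in 395; for a single reaction energy the median shift is 1.1 kcal/mol, two times the difference's 0.3 kcal/mol or more; the 0.5 kcal/mol reflects how the differences scatter, not how accurate the continuum model is.

For this pair the rule is off by 0.1 kcal/mol, a miss within the 0.5 kcal/mol that covers eight pairs in ten; the ranking is the same both times: the trifluoromethyl member lies lower in the gas phase and in the conductor-like model of toluene.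

How often such an estimate holds was counted on some computed cases of the class; for further cases it may hold less often.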